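Note to self, the step: `COC(=O)C1CCC[C:1](=[O+:5][O-:2])CCC1>>COC(=O)C1CCC[C:1]2(CCC1)[O:5][O:2]2`. On the left, C1 is a ring carbon with a double bond to O5, and O2 hangs on O5 as the end atom. The step drawn here, read from left to right, is a closure of a carbonyl oxide to a dioxirane.

The left-hand molecule is neutral overall, with a formal plus on O5 and a formal minus on O2. Its carbocycle has eight ring atoms, and one ring carbon bears a methyl ester group. Three methylene groups separate that ester-bearing carbon from C1 along each arc of the ring, so the ester group stands on neither ring neighbour of C1.

The right-hand molecule is an isomer of the left-hand one and carries no formal charges. The new bond is C1-O2, and C1-O5 drops to a single bond. No bond breaks outright as drawn. C1 has a double bond on the left and four single bonds on the right. O5 and O2 are each drawn uncharged on the right, with two single bonds apiece. The product has a new three-membered ring of one carbon and two oxygens, and this ring shares that one carbon with the carbocycle as a spiro centre. The spiro centre is C1.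

The two reaction energies told here are taken between the reactant and the product, each at its lowest located minimum, as the product side's energy less the reactant side's; the class is one in which one molecule becomes another; the level is B3LYP-D3(BJ)/def2-SVP in the gas phase, for geometries and harmonic frequencies too; 298.15 K, every species an ideal gas at 1 atm; the entropy term means minus the temperature times the entropy of the product side less that of the reactant side, so lost entropy shows as a plus. The correction of this step is -0.4 kcal/mol: its reaction energy is -16.8 kcal/mol in electronic energy and -17.2 kcal/mol in free energy. The entropy term, taken alone, is -0.7 kcal/mol: the number of molecules does not change, so translation stays and most of rotation too; the rest of the correction, +0.3 kcal/mol, is zero-point energy and thermal enthalpy. Across all classes, over 17,607 computed steps in which one molecule becomes another (none larger than 26 non-hydrogen atoms), the middle one of the corrections is +0.1 kcal/mol; four in five stay between -1.6 kcal/mol and +3.1 kcal/mol; for any such step of a class not counted here the rule by the count of molecules lets the electronic reaction energy stand as the estimate; margin 3.0 kcal/mol. The 32 steps counted for this class have their median correction at +1.1 kcal/mol, and four in five of the corrections lie between +0.3 kcal/mol and +1.6 kcal/mol; the step told here stands under that range. To estimate the reaction energy in free energy of a further step of this class, add 1.1 kcal/mol to its electronic reaction energy and allow a margin of 0.8 kcal/mol (how far that range reaches from its median: at least four in five of the counted steps stay within that margin); both margins are on the correction between the two kinds of energy, neither on the level's own error; 0.8 kcal/mol on a median correction of 1.1 kcal/mol: more than half: what the class adds for a further step is the direction of the correction more than a number. Here the rule by the count of molecules leaves -16.8 kcal/mol as it stands, and the calculation gives -17.2 kcal/mol: a gap of 0.4 kcal/mol, inside that rule's margin of 3.0 kcal/mol. By the class's rule the estimate is -16.8 kcal/mol plus 1.1 kcal/mol, or -15.7 kcal/mol: a gap of 1.5 kcal/mol to the computed -17.2 kcal/mol, outside that rule's margin of 0.8 kcal/mol; on this step the rule by the count of molecules is the closer of the two.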